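`C/[N:2]=[N+:5](\C)[N-:1]C(=O)C(F)(F)F.C[CH:3]=[CH2:6]>>C[N:2]1[N:5](C)[N:1](C(=O)C(F)(F)F)[C@@H:3](C)[CH2:6]1`

`C/[N:2]=[N+:5](\C)[N-:1]C(=O)C(F)(F)F.COC[CH:3]=[CH2:6]>>COC[C@@H:3]1[N:1](C(=O)C(F)(F)F)[N:5](C)[N:2](C)[CH2:6]1`

The pair shown is made of two reactions of a single class: each time, from left to right as drawn, a 1,3-dipolar cycloaddition of an azimine to an alkene.

The one change between the two drawings is the group on C3: a methyl group in the methyl member, a methoxymethyl group in the methoxymethyl member. On the left-hand side of each reaction stand two separate molecules. One is the same azimine in both, a chain of three nitrogens: N2 carries a methyl group and is double-bonded to N5, N5 carries a methyl group and the positive charge, and N1 carries the negative charge and a trifluoroacetyl group. The other is the alkene, with C6 a bare methylene end and C3 the alkene carbon that holds the varied group. On the right-hand side of each reaction stands one molecule, with no formal charges. Its ring has five atoms, three nitrogens and two carbons. The new bonds are N2-C6 and N1-C3. N2-N5 drops to a single bond, and C6-C3 drops to a single bond. The varied group sits directly on C3, an atom whose bonds change: on the left-hand side C3 is an alkene carbon, on the right-hand side a ring carbon bonded to N1 and C6. In the methoxymethyl member the group is joined to C3 through a methylene, and its oxygen stands two bonds from C3.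

Reaction energies are ranked with their signs, the more negative being the lower, and not ranked at 1.0 kcal/mol or less apart; right-hand side less left-hand side, taken between the separate, relaxed molecules of the two sides: that is either member's reaction energy; the four numbers rest on the structures optimised at B3LYP-D3(BJ)/def2-SVP, on which the harmonic frequencies are computed at the same level; only the kind of energy changes; level and medium stay B3LYP-D3(BJ)/def2-SVP and the gas phase; in the free energies the temperature is 298.15 K and each molecule is an ideal gas at 1 atm; where two molecules become one, the free motion of two is traded for vibration in one, and the entropy so lost puts the reaction energy in free energy above the electronic one.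

The methyl member's reaction energy in electronic energy amounts to -49.9 kcal/mol, the methoxymethyl member's to -51.5 kcal/mol; the difference comes to 1.6 kcal/mol, and the lower value belongs to the methoxymethyl member.

In free energy the methyl member shows a reaction energy of -30.0 kcal/mol, the methoxymethyl member one of -31.6 kcal/mol; the two differ by 1.6 kcal/mol, with the methoxymethyl member the lower.

The methoxymethyl member's reaction energy less the methyl member's equals the energy of an exchange on paper, in which the methoxymethyl member's reaction runs forwards and the methyl member's backwards.

The step from electronic energy to free energy changes the reaction energy of the methyl member by +19.9 kcal/mol and that of the methoxymethyl member by +19.9 kcal/mol: the difference stays at -1.6 kcal/mol, the same to the tenth.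

The count for this class covers 300 pairs built from 222 reactions: a reaction energy shifts by 19.1 kcal/mol in the median, a difference by 0.6 kcal/mol (sizes only); eight in ten differences change by 1.0 kcal/mol at most; for the 235 pairs that can be ranked in electronic energy, the ranking in free energy is the same in 219, reversed in none and too close to call in 16; the pairs counted for the class include this pair.

For one more pair from the class, no correction is applied: the difference in electronic energy is taken over in free energy, and eight times out of ten that misses by 1.0 kcal/mol or less; the ranking is kept in 219 of 235 ranked pairs; one reaction energy alone shifts by 19.1 kcal/mol in the median, at least double the 0.6 kcal/mol of a difference; what is measured is the change of the kind of energy, not the error of the harmonic treatment.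

The rule holds exactly here: the difference is the same to the tenth at both settings; and the methoxymethyl member keeps the lower reaction energy from electronic energy to free energy.

How often such an estimate holds was counted on some computed cases of the class; for further cases it may hold less often.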